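The bonds to be made between `C[C:3]#[N+:7][CH2-:5]` and `COC(OC)/[CH:4]=[CH:9]\C` are two carbon-carbon bonds, and the four atoms that carry them can pair in two ways. C3 and C5 are the two ends of the nitrogen-containing molecule, joined through N7. C3 carries a methyl group, C5 is a methylene end with a formal negative charge, and N7 bears a formal positive charge. C4 and C9 are the two carbons of the alkene: C4 carries the dimethoxymethyl group and C9 a methyl group. No bond is drawn as breaking, and on either path C4-C9 drops to a single bond and C3-N7 drops from a triple to a double bond.

The fork lies in the pairing. On path 1, drawn as `C[C:3]#[N+:7][CH2-:5].COC(OC)/[CH:4]=[CH:9]\C>>COC(OC)[C@H:4]1[CH2:5][N:7]=[C:3](C)[C@H:9]1C`, C3-C9 and C5-C4 form. On path 2, drawn as `C[C:3]#[N+:7][CH2-:5].COC(OC)/[CH:4]=[CH:9]\C>>COC(OC)[C@@H:4]1[C:3](C)=[N:7][CH2:5][C@@H:9]1C`, C3-C4 and C5-C9 form. Both paths start from the two separated molecules, and each product holds a five-membered ring. The products are constitutional isomers, and they differ in the placing of the substituents. In `COC(OC)[C@H:4]1[CH2:5][N:7]=[C:3](C)[C@H:9]1C` the ring carbon next to C3 is C9, with its methyl group, and the dimethoxymethyl group sits on the carbon bonded to the methylene carbon C5. In `COC(OC)[C@@H:4]1[C:3](C)=[N:7][CH2:5][C@@H:9]1C` the ring carbon next to C3 is C4, with the dimethoxymethyl group, and the methyl-bearing C9 is bonded to C5.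

Several questions are open. How far has each new bond come at the transition state of each path? Does one bond of a pair run ahead of the other? How high is each barrier, and can the two be told apart? Where do the two transition states differ, atom by atom? And how do the two products compare in energy?

Progress comes up for inspection with a definition in hand: by bond order is meant the Wiberg bond order in the IAO basis, by charge the IAO charge, at B3LYP-D3(BJ)/def2-SVP. Along path 1, C3-C9 and C5-C4 are about equally far along at the transition state of path 1. Along path 2, C5-C9 and C3-C4 are about equally far along at the transition state of path 2. As for the place of the saddle point on each path, the transition state is early in both paths. Set side by side, the two paths are about the same in the mean share of their change in bond order that the two forming bonds have made and the synchronicity, all at the transition state.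

The height of these two saddle points is the next question. The level is ωB97M-V/def2-TZVP//B3LYP-D3(BJ)/def2-SVP in the gas phase, the energies are given in electronic energy and a barrier is counted from the separated molecules, unless something else is named. For the two barriers, the barrier in electronic energy above the separated molecules at ωB97M-V/def2-TZVP//B3LYP-D3(BJ)/def2-SVP in the gas phase on path 1, 5.3 kcal/mol, and that on path 2, 5.1 kcal/mol, are about the same. In the calculation, the barrier in electronic energy above the separated molecules at ωB97M-V/def2-TZVP//B3LYP-D3(BJ)/def2-SVP in the gas phase of path 2 and that of path 1 lie 0.2 kcal/mol apart, which counts as about the same. On the choice between the paths, path 2 and path 1 lie too close to name a winner.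

Where, then, do the two transition states differ? The charges on the four reacting carbons can be read one atom at a time, beginning with the two ends of the nitrogen-containing molecule. At C3, the charge on C3 at the transition state of path 1, 0.04 e, is more negative than that at the transition state of path 2, 0.07 e. At C5, the charge on C5 at the transition state of path 1, -0.23 e, is more positive than that at the transition state of path 2, -0.28 e. The two alkene carbons come next, and each of them meets a different partner on the two paths. Path 1 shows -0.13 e on C9 at the transition state of path 1 and -0.21 e on C4. Path 2 shows -0.19 e on C4 at the transition state of path 2 and -0.15 e on C9.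

The two ring products remain to be compared. For these, the reaction energy in electronic energy between the separate, relaxed molecules of the two sides at ωB97M-V/def2-TZVP//B3LYP-D3(BJ)/def2-SVP in the gas phase on path 1, -79.3 kcal/mol, and that on path 2, -78.7 kcal/mol, are about the same. A second pair of barriers stands beside the first: the barrier in electronic energy above the separated molecules at B3LYP-D3(BJ)/def2-SVP in the gas phase on path 1, 2.5 kcal/mol, and that on path 2, 1.9 kcal/mol, are about the same.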